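Bonds first, for `CC1(C2CC2)CC[C:4](=[O+:8][O-:5])CC1>>CC1(C2CC2)CC[C:4]2(CC1)[O:8][O:5]2`: C4-O5 forms and C4-O8 drops to a single bond. O8 carries the formal positive charge and O5 the formal negative one; the drawn product has neither. The three-membered ring of the product holds one carbon and two oxygens, and it shares that carbon with the six-membered ring. On the opposite carbon of the six-membered ring, the methyl and cyclopropyl groups stand unchanged on both sides of the arrow.

As drawn, from left to right, this step is a closure of a carbonyl oxide to a dioxirane.

Open points for my later self: how high is the barrier, and how does the quoted number depend on the choices behind it? Which kind of energy? Which level on the same geometries? Which continuum solvent?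

Convention for these notes: unless something else is named, barriers are counted from the reactant at its lowest located minimum and given in electronic energy, in the gas phase, at ωB97M-V/def2-TZVP//B3LYP-D3(BJ)/def2-SVP. The saddle point gives a barrier that comes to 19.2 kcal/mol in electronic energy above the reactant at its lowest located minimum at ωB97M-V/def2-TZVP//B3LYP-D3(BJ)/def2-SVP in the gas phase.

Now the kinds of energy, one at a time, for the same saddle point. Zero-point energy is the vibrational energy a molecule keeps even in its lowest vibrational state. Counting it, the step shows a barrier that comes to 18.7 kcal/mol in electronic energy with zero-point energy above the reactant at its lowest located minimum at ωB97M-V/def2-TZVP//B3LYP-D3(BJ)/def2-SVP in the gas phase. On the geometry's side, going from electronic energy to electronic energy with zero-point energy at B3LYP-D3(BJ)/def2-SVP in the gas phase moves the barrier, counted from the reactant at its lowest located minimum, by 0.5 kcal/mol: the two values count as about the same.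

Enthalpy brings a barrier that comes to 18.3 kcal/mol in enthalpy above the reactant at its lowest located minimum at ωB97M-V/def2-TZVP//B3LYP-D3(BJ)/def2-SVP in the gas phase. Again on the geometry's side, going from electronic energy to enthalpy at B3LYP-D3(BJ)/def2-SVP in the gas phase moves the barrier, counted from the reactant at its lowest located minimum, by 0.9 kcal/mol: the two values count as about the same.

Free energy brings a barrier that comes to 19.3 kcal/mol in free energy (harmonic, 1 atm) above the reactant at its lowest located minimum at ωB97M-V/def2-TZVP//B3LYP-D3(BJ)/def2-SVP in the gas phase. The matching note is that going from electronic energy to free energy (harmonic, 1 atm) at B3LYP-D3(BJ)/def2-SVP in the gas phase moves the barrier, counted from the reactant at its lowest located minimum, by 0.1 kcal/mol: the two values count as about the same.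

The Grimme treatment of the low modes gives a barrier that comes to 19.1 kcal/mol in free energy (low modes after Grimme, 1 atm) above the reactant at its lowest located minimum at ωB97M-V/def2-TZVP//B3LYP-D3(BJ)/def2-SVP in the gas phase. Changing the standard state of the harmonic value gives a barrier that comes to 19.3 kcal/mol in free energy (harmonic, 1 M) above the reactant at its lowest located minimum at ωB97M-V/def2-TZVP//B3LYP-D3(BJ)/def2-SVP in the gas phase. The same change on the Grimme value gives a barrier that comes to 19.1 kcal/mol in free energy (low modes after Grimme, 1 M) above the reactant at its lowest located minimum at ωB97M-V/def2-TZVP//B3LYP-D3(BJ)/def2-SVP in the gas phase.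

Next the level, with the geometries held fixed. Side by side, the barrier in electronic energy above the reactant at its lowest located minimum in the gas phase, always with the saddle point and the minima on both sides as optimised at B3LYP-D3(BJ)/def2-SVP, comes to 21.8 kcal/mol at B3LYP-D3(BJ)/def2-SVP, 21.0 kcal/mol at B3LYP/6-31G(d), 21.5 kcal/mol at M06-2X/6-31G(d), 21.7 kcal/mol at ωB97X-D/def2-TZVP and 19.2 kcal/mol at ωB97M-V/def2-TZVP. Each one then goes against the optimisation level. Set against B3LYP-D3(BJ)/def2-SVP, B3LYP/6-31G(d)//B3LYP-D3(BJ)/def2-SVP moves the barrier, counted from the reactant at its lowest located minimum, by 0.8 kcal/mol: the two values count as about the same; both barriers are in electronic energy in the gas phase. Set against B3LYP-D3(BJ)/def2-SVP, M06-2X/6-31G(d)//B3LYP-D3(BJ)/def2-SVP moves the barrier, counted from the reactant at its lowest located minimum, by 0.3 kcal/mol: the two values count as about the same; both barriers are in electronic energy in the gas phase. Set against B3LYP-D3(BJ)/def2-SVP, ωB97X-D/def2-TZVP//B3LYP-D3(BJ)/def2-SVP moves the barrier, counted from the reactant at its lowest located minimum, by 0.1 kcal/mol: the two values count as about the same; both barriers are in electronic energy in the gas phase.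

Last come the continuum models of two solvents. Starting with one solvent, the barrier, counted from the reactant at its lowest located minimum, moves by 0.5 kcal/mol on the way from the gas phase into a conductor-like polarizable continuum model of acetonitrile, at B3LYP-D3(BJ)/def2-SVP, in electronic energy: the two values count as about the same. With the other continuum treatment of that solvent, the barrier, counted from the reactant at its lowest located minimum, moves by 0.6 kcal/mol on the way from the gas phase into the SMD (solvation model based on density) continuum model of acetonitrile, at B3LYP-D3(BJ)/def2-SVP, in electronic energy: the two values count as about the same. Turning to the second solvent, the barrier, counted from the reactant at its lowest located minimum, moves by 0.3 kcal/mol on the way from the gas phase into a conductor-like polarizable continuum model of toluene, at B3LYP-D3(BJ)/def2-SVP, in electronic energy: the two values count as about the same. Its other continuum treatment completes the set: the barrier, counted from the reactant at its lowest located minimum, moves by 0.4 kcal/mol on the way from the gas phase into the SMD (solvation model based on density) continuum model of toluene, at B3LYP-D3(BJ)/def2-SVP, in electronic energy: the two values count as about the same.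

Where does the step lead? The step has a reaction energy of -25.1 kcal/mol in electronic energy between the minima at the two ends of the path at ωB97M-V/def2-TZVP//B3LYP-D3(BJ)/def2-SVP in the gas phase. It also shows a reaction energy of -20.6 kcal/mol in electronic energy between the minima at the two ends of the path at B3LYP-D3(BJ)/def2-SVP in the gas phase.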